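Look at the two molecules as drawn before you think about any energy. The azide `N#CC[N:9]=[N+:1]=[N-:6]` carries a cyanomethyl group on N9, while N6 is its free end and N1 sits between them. The diene `C=CC[CH:8]=[CH2:4]` reacts at one of its two double bonds only: C4 is a methylene end, and C8 bears the allyl group. What has to happen? N9-C8 forms and N6-C4 forms, and the reacting atoms close a ring of five atoms, giving `C=CC[C@H:8]1[N:9](CC#N)[N:1]=[N:6][CH2:4]1`.

What would you say with nothing but these drawings? The forecaster reasoned that the allyl group should leave the alkene close to a plain terminal olefin. It thought that the cyanomethyl group would shift the azide orbitals only slightly. Neither partner was thought to be strongly polarized, so the forecaster expected an orbital-controlled addition with a fairly high barrier. For the reaction energy, the forecaster argued that two new sigma bonds would replace two pi bonds, so that energy should be released.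

Now we need a convention: unless something else is named, an energy here is an electronic energy at ωB97M-V/def2-TZVP on geometries from B3LYP-D3(BJ)/def2-SVP in the gas phase, and a barrier is counted from the separated molecules. With that fixed, the saddle point stands at an 18.7 kcal/mol barrier in electronic energy above the separated molecules at ωB97M-V/def2-TZVP//B3LYP-D3(BJ)/def2-SVP in the gas phase. On that number, the blind forecast of 22.0 kcal/mol for the barrier in electronic energy above the separated molecules at ωB97M-V/def2-TZVP//B3LYP-D3(BJ)/def2-SVP in the gas phase was 3.3 kcal/mol too high. The product side comes with a reaction energy in electronic energy between the separate, relaxed molecules of the two sides at ωB97M-V/def2-TZVP//B3LYP-D3(BJ)/def2-SVP in the gas phase that comes to -35.7 kcal/mol. The blind forecast of -31.0 kcal/mol for the reaction energy in electronic energy between the separate, relaxed molecules of the two sides at ωB97M-V/def2-TZVP//B3LYP-D3(BJ)/def2-SVP in the gas phase was 4.7 kcal/mol too high.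

From where else can you count? The two partners form a complex on the way in, and from there the calculation finds a 22.4 kcal/mol barrier in electronic energy above the complex of the two partners at ωB97M-V/def2-TZVP//B3LYP-D3(BJ)/def2-SVP in the gas phase. For the geometry's own level, counted from the complex of the two partners the barrier in electronic energy at B3LYP-D3(BJ)/def2-SVP in the gas phase is 5.5 kcal/mol higher than counted from the separated molecules. One caution: in a basis of this size each partner borrows the other's basis functions once the two are close, which lowers the complex and the transition state by a few kcal/mol against the separated molecules (basis-set superposition).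

Which numbers do the same geometries give elsewhere? Side by side, the barrier in electronic energy above the separated molecules in the gas phase, always with the saddle point and the minima on both sides as optimised at B3LYP-D3(BJ)/def2-SVP, comes to 11.4 kcal/mol at B3LYP-D3(BJ)/def2-SVP, 16.0 kcal/mol at B3LYP-D3(BJ)/def2-TZVP, 11.4 kcal/mol at PBE0-D3(BJ)/def2-SVP, 15.1 kcal/mol at PBE0-D3(BJ)/def2-TZVP and 18.7 kcal/mol at ωB97M-V/def2-TZVP. Take the shifts one at a time: going from B3LYP-D3(BJ)/def2-SVP to B3LYP-D3(BJ)/def2-TZVP//B3LYP-D3(BJ)/def2-SVP, in electronic energy in the gas phase, raises the barrier, counted from the separated molecules, by 4.6 kcal/mol. With the other functional, going from B3LYP-D3(BJ)/def2-SVP to PBE0-D3(BJ)/def2-SVP//B3LYP-D3(BJ)/def2-SVP, in electronic energy in the gas phase, moves the barrier, counted from the separated molecules, by 0.0 kcal/mol, which counts as about the same, and going from B3LYP-D3(BJ)/def2-SVP to PBE0-D3(BJ)/def2-TZVP//B3LYP-D3(BJ)/def2-SVP, in electronic energy in the gas phase, raises the barrier, counted from the separated molecules, by 3.7 kcal/mol.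

Last, the medium. For acetonitrile, going from the gas phase to a conductor-like polarizable continuum model of acetonitrile at B3LYP-D3(BJ)/def2-SVP, in electronic energy, raises the barrier, counted from the separated molecules, by 1.2 kcal/mol, whereas going from the gas phase to the SMD (solvation model based on density) continuum model of acetonitrile at B3LYP-D3(BJ)/def2-SVP, in electronic energy, moves the barrier, counted from the separated molecules, by 0.2 kcal/mol, which counts as about the same. For toluene, going from the gas phase to a conductor-like polarizable continuum model of toluene at B3LYP-D3(BJ)/def2-SVP, in electronic energy, moves the barrier, counted from the separated molecules, by 0.8 kcal/mol, which counts as about the same, and going from the gas phase to the SMD (solvation model based on density) continuum model of toluene at B3LYP-D3(BJ)/def2-SVP, in electronic energy, moves the barrier, counted from the separated molecules, by 0.5 kcal/mol, which counts as about the same.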